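Which bonds have to be made and broken in `Cl[C:9]#[N+:6][N-:7]c1ccccc1.C1C[C:2](=[O:8])C1>>Cl[C:9]1=[N:6][N:7](c2ccccc2)[C:2]2(CCC2)[O:8]1`?

The step drawn here, read from left to right, is a 1,3-dipolar cycloaddition of a nitrile imine to a carbonyl group.

Two bonds have to be made: C9-O8 and N7-C2. No bond breaks outright; what gives way in the drawing is bond order. Take the two molecules in turn. The nitrile imine `Cl[C:9]#[N+:6][N-:7]c1ccccc1` is an open chain of three atoms, C9, N6 and N7. C9 carries a chlorine atom and is triply bonded to N6, and N6 bears a formal positive charge. N7, singly bonded to N6, bears a formal negative charge and a phenyl group. The partner `[O:8]=[C:2]1CCC1` is cyclobutanone, a ring of four carbons. Its carbonyl carbon C2 is joined to two methylene groups of that ring and doubly bonded to O8. The ends of the three-atom chain meet the two atoms of the carbonyl group: O8 bonds to C9, and N7 bonds to C2. In the product `Cl[C:9]1=[N:6][N:7](c2ccccc2)[C:2]2(CCC2)[O:8]1` these five atoms make a five-membered ring, running C9, N6, N7, C2, O8, and no formal charge remains. C9-N6, triple in the reactant, is drawn double there, and C9 holds chlorine, O8 and N6. O8-C2 drops to a single bond. C2 carries O8, N7 and its two methylene groups, and it belongs to both the four-membered and the five-membered ring. N7 carries N6, C2 and the phenyl group.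

Every barrier is taken from the separated molecules; every barrier here is an electronic energy at B3LYP-D3(BJ)/def2-SVP; every structure stays as optimised in the gas phase; a solvent model changes the energy alone.

This step's barrier is 3.5 kcal/mol in the gas phase and 5.3 kcal/mol in a conductor-like polarizable continuum model of toluene; that makes a shift of +1.8 kcal/mol.

In the class as counted, 60 steps, this change of medium moves the barrier by +1.6 kcal/mol in the median; +0.9 kcal/mol to +2.1 kcal/mol covers eight of ten steps; this step is one of the counted; it lies within that span.

When a further step of the class is taken up, its barrier in the gas phase plus 1.6 kcal/mol stands for the one in the conductor-like model of toluene; the margin on that is 0.7 kcal/mol, the span's greatest distance from the median; the margin takes up the spread of the shift: how near a continuum model comes to a real solvent is another matter.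

Carried out on this step, the rule gives 3.5 kcal/mol plus 1.6 kcal/mol, that is 5.1 kcal/mol; the calculation in the conductor-like model of toluene gives 5.3 kcal/mol; the gap, 0.2 kcal/mol, lies inside the margin; with nothing added the gap would be 1.8 kcal/mol.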